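Reactant end of the path: two molecules, `C1CC1[N+:3](=[CH2:6])[O-:8]` and `FC(F)(F)[CH:2]=[CH2:4]`. The step as drawn: `C1CC1[N+:3](=[CH2:6])[O-:8].FC(F)(F)[CH:2]=[CH2:4]>>FC(F)(F)[C@H:2]1[O:8][N:3](C2CC2)[CH2:6][CH2:4]1`. The step drawn here, read from left to right, is a 1,3-dipolar cycloaddition of a nitrone to an alkene.

On the nitrone side, N3 carries a formal plus charge and has three neighbours: O8, with a formal minus charge; the methylene end C6, joined to N3 by a double bond; and one carbon of a three-membered ring. On the alkene side, C2 holds the trifluoromethyl group and one hydrogen, and a double bond joins it to the methylene end C4.

The product is `FC(F)(F)[C@H:2]1[O:8][N:3](C2CC2)[CH2:6][CH2:4]1`. Reading across the arrow, two bonds form: C6-C4 and O8-C2. The product ring has five atoms, in the sequence C2, O8, N3, C6, C4. C6-N3 drops to a single bond; C4-C2 drops to a single bond too. N3-O8 is drawn single on both sides. No bond breaks in the drawing, and the formal charges on N3 and O8 are gone in the product. N3 keeps its three-membered ring. C2 keeps the trifluoromethyl group, becomes a ring carbon bonded to O8, and is drawn with one configuration. The transition state is the exo one, with trifluoromethyl as the reference group, and its reacting atoms form a ring of five.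

Two conventions for these notes. The setting, unless another is named: electronic energy, B3LYP-D3(BJ)/def2-SVP, the gas phase, with a barrier measured from the complex of the two partners. Bond orders are Wiberg bond orders in the IAO basis and charges are IAO charges.

Where on the path does the transition state lie? The transition state lies at 46% of the stretch of the path in which the bonds change. At that spot the bonds to look at are C6-C4 and O8-C2: the point at 46% of the stretch of the path in which the bonds change has an electronic energy at B3LYP-D3(BJ)/def2-SVP in the gas phase of 10.3 kcal/mol above the complex of the two partners, with 2.08 Å for C6-C4 (bond order 0.45), 2.17 Å for O8-C2 (0.32).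

How high is the barrier? The climb comes out as a barrier of 10.3 kcal/mol in electronic energy above the complex of the two partners at B3LYP-D3(BJ)/def2-SVP in the gas phase. Beside it stands a barrier of 13.5 kcal/mol in electronic energy above the complex of the two partners at ωB97M-V/def2-TZVP//B3LYP-D3(BJ)/def2-SVP in the gas phase.

How far have the bond changes come at the transition state? Judged by how far the bond changes have come at the transition state, 38% on average (under 40% early, over 60% late), the transition state is early; the per cent of the stretch says where it lies on the way, which is another measure. The path runs in one stage.

Now C6-C4 and O8-C2 once more: the point at 75% of the stretch of the path in which the bonds change has an electronic energy at B3LYP-D3(BJ)/def2-SVP in the gas phase of 1.3 kcal/mol below the complex of the two partners, with 1.67 Å for C6-C4 (bond order 0.87), 1.93 Å for O8-C2 (0.63). The path goes on beyond the point at 75% of that stretch: the energy there is still 23.8 kcal/mol above the minimum at the product end of the path. The calculation finds a reaction energy of -25.1 kcal/mol in electronic energy between the minima at the two ends of the path at B3LYP-D3(BJ)/def2-SVP in the gas phase.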